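The bonds that have to be made and broken are read off the labelled reaction `C/[N+:6]([CH2-:5])=[CH:1]\C#N.C[C:8](C#N)=[CH2:9]>>C[N:6]1[CH2:5][C@:8](C)(C#N)[CH2:9][C@H:1]1C#N`. The step drawn here, read from left to right, is a 1,3-dipolar cycloaddition of an azomethine ylide to an alkene. The bonds to be made are C1-C9 and C5-C8, and each joins a carbon of one molecule to a carbon of the other. Neither molecule has a bond that breaks outright. C8-C9 drops to a single bond, and the double bond drawn at N6 of the ylide appears as a single bond in the product.

The ylide `[CH2-:5]/[N+:6](C)=[CH:1]/C#N` offers a chain of three reacting atoms, C5, N6 and C1. Its central atom, N6, carries the formal positive charge and a methyl group. C5 is a methylene end with the formal negative charge and no other substituent. C1 carries one hydrogen and a cyano group. The alkene `[CH2:9]=[C:8](C)C#N` has two unlike ends: C9 is a terminal methylene, and C8 carries a methyl group and a cyano group and has no hydrogen.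

The two ends of the ylide therefore meet the alkene in a definite way, as drawn. C5, the end with two hydrogens, bonds to the disubstituted C8, and C1, the end with the cyano group, bonds to the terminal C9. The transition state of this step has the exo shape.

The product `C[N:6]1[CH2:5][C@:8](C)(C#N)[CH2:9][C@H:1]1C#N` is a pyrrolidine, a new five-membered ring of N6, C5, C8, C9 and C1 with the formal charges gone. C8 is now a quaternary carbon that keeps its methyl and cyano groups, and C1 is a stereocentre that keeps its hydrogen and cyano group.

Barriers from the complex of the two partners, in electronic energy, in the gas phase, on geometries optimised at B3LYP-D3(BJ)/def2-SVP. The two molecules first bind to a complex that lies 0.1 kcal/mol below them at B3LYP/def2-SVP; from the separated molecules the saddle point stands at 6.1 kcal/mol: the barriers here count from the complex, where the climb starts. Keep basis-set superposition in mind: with a double-zeta basis, partners that sit close use each other's basis functions, so the complex and the saddle point both come out a few kcal/mol too low relative to the separated molecules. Between B3LYP/def2-SVP and B3LYP-D3(BJ)/def2-SVP this step's barrier moves by -2.1 kcal/mol: from 6.2 kcal/mol to 4.1 kcal/mol. The class's own record, 308 steps computed alike: a median move of -2.1 kcal/mol, eight of ten from -3.2 kcal/mol to -1.3 kcal/mol: this step lies inside that span. What to allow for on a next step of this class computed alike: 1.1 kcal/mol around the barrier at B3LYP/def2-SVP with the class's median added, as in eight of ten or more of these steps. For this step too the sum came within the allowance: 4.1 kcal/mol, 0.0 kcal/mol from its barrier at B3LYP-D3(BJ)/def2-SVP; with nothing added the two barriers lie 2.1 kcal/mol apart; this step is itself among the 308 steps counted.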